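`COC(=O)C[C@:6]1(C)[CH2:7][O:5][C:2]1=O`

C6-C7 and O5-C2 are the two bonds that have to break in `COC(=O)C[C@:6]1(C)[CH2:7][O:5][C:2]1=O>>COC(=O)C[C:6](C)=[C:2]=O.[CH2:7]=[O:5]`.

As drawn, from left to right, this step is a [2+2] cycloreversion of a beta-lactone to a ketene and a carbonyl compound.

What is the reactant? The beta-lactone `COC(=O)C[C@:6]1(C)[CH2:7][O:5][C:2]1=O` has a four-membered ring that runs from C6 to C7, on to O5, on to C2 and back to C6.

What sits at these ring atoms? C6 carries a methyl group and a methylene arm that ends in a methyl ester, besides its ring bonds to C7 and C2. C7 is a methylene carbon between C6 and O5. C2 bears a carbonyl oxygen, besides its ring bonds to O5 and C6.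

Which bonds are made? No new pair of atoms is joined. C6-C2 rises to a double bond, and C2 stands between C6 and its oxygen in the ketene `COC(=O)C[C:6](C)=[C:2]=O`, where C6 has the methyl group and the ester arm. C7-O5 rises to a double bond in formaldehyde, `C=O`.

No structure was relaxed in a solvent model: each such model acts on the gas-phase geometries as they are; as its zero a barrier has the reactant at its lowest located minimum; one level serves throughout, B3LYP-D3(BJ)/def2-SVP, and the energies are electronic.

This step's barrier is 62.5 kcal/mol in a conductor-like polarizable continuum model of acetonitrile and 63.4 kcal/mol in the SMD (solvation model based on density) continuum model of acetonitrile: a change of +0.9 kcal/mol.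

Taking the 167 counted steps of the class together, the median of the shifts is +0.5 kcal/mol, and +0.3 kcal/mol to +0.8 kcal/mol is the span of eight in ten; this step is one of the counted; it lies above that span.

As for a further step of this class, its barrier in the conductor-like model of acetonitrile plus 0.5 kcal/mol stands for the one in the SMD model of acetonitrile, in most cases within 0.3 kcal/mol, the farthest that the span runs from its median; the margin tells how well the one model's barrier can stand in for the other's, nothing on either model's accuracy; with 0.3 kcal/mol of margin on 0.5 kcal/mol, eight cases of ten share the sign of the shift, while its size runs from +0.3 kcal/mol to +0.8 kcal/mol.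

Taking this step as the case, 62.5 kcal/mol plus 0.5 kcal/mol is 63.0 kcal/mol; the calculation in the SMD model of acetonitrile gives 63.4 kcal/mol, so that 0.4 kcal/mol lies between the two, outside the margin; the barrier in the conductor-like model of acetonitrile, left as it is, lies 0.9 kcal/mol from the value computed in the SMD model of acetonitrile.

How often such an estimate holds was counted on some computed cases of the class; for further cases it may hold less often.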